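What has to happen to the bonds in `C[S:5][O:9][C@H:4](C)[C:1]#[C:6]Cc1ccccc1>>C[S@@:5](=[O:9])[C:6](Cc1ccccc1)=[C:1]=[CH:4]C`, and how high is the barrier for it?

The bond to be made is C6-S5 and the bond to be broken is C4-O9. The step drawn here, read from left to right, is a [2,3]-sigmatropic rearrangement of a propargylic sulfenate to an allenyl sulfoxide. Take the reactant from the sulfur end. S5 carries a methyl group and a single bond to O9, and O9 is joined to C4. C4 is a stereocentre: it bears a hydrogen, a methyl group and C1. C1 and C6 are the two carbons of the triple bond, and C6 carries a benzyl group. At the saddle point the reacting atoms S5, O9, C4, C1 and C6 form a ring of five atoms. In the product, C6-S5 is the new bond and C4-O9 is lost. C1-C4 rises to a double bond, O9-S5 rises to a double bond, and C6-C1 is drawn double where the reactant has it triple. S5 bears its methyl group, O9 and C6, and is the stereocentre drawn in the product. C6, C1 and C4 form the allene, with the benzyl group and S5 on C6, and a hydrogen and a methyl group on C4.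

Electronic energies in the gas phase, barriers from the reactant at its lowest located minimum; both levels on geometries from B3LYP-D3(BJ)/def2-SVP. 20.3 kcal/mol at B3LYP-D3(BJ)/def2-SVP, 14.1 kcal/mol at B3LYP-D3(BJ)/def2-TZVP: this step's barrier moves by -6.2 kcal/mol between the two. In its class 138 steps are computed alike, median move -5.2 kcal/mol; eight of ten are found in the span from -6.1 kcal/mol to -4.3 kcal/mol: this step lies under the lower end of that span. What carries over to a next step computed alike is the barrier at B3LYP-D3(BJ)/def2-SVP plus the class's median, with an allowance of 0.9 kcal/mol, as an estimate of the barrier at B3LYP-D3(BJ)/def2-TZVP: eight of ten or more of the steps counted came within the allowance. For this step the sum of 20.3 kcal/mol and the median is 15.1 kcal/mol; the barrier at B3LYP-D3(BJ)/def2-TZVP is 14.1 kcal/mol, 1.0 kcal/mol away, outside the allowance; without the median the distance is 6.2 kcal/mol. This step is itself among the 138 steps counted.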